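The bonds to be made and broken are read from the reaction as drawn, `[CH2:9]=[S+:4][O-:5].O=C/[CH:7]=[CH:3]/C(F)(F)F>>O=C[C@H:7]1[O:5][S:4][CH2:9][C@@H:3]1C(F)(F)F`. As drawn, from left to right, this step is a 1,3-dipolar cycloaddition of a sulfine (a thiocarbonyl oxide) to an alkene. Two bonds form, C9-C3 and O5-C7, and as drawn no bond breaks. C9-S4 drops to a single bond, and C3-C7 drops to a single bond. The left side holds two molecules. The sulfine is a chain of three atoms: the methylene carbon C9 is doubly bonded to S4, which carries a positive formal charge, and O5, singly bonded to S4, carries a negative one. In the alkene, the double bond joins C7 and C3, each of which carries one hydrogen; C7 bears a formyl group, C3 bears a trifluoromethyl group, and the two groups are drawn trans across that bond. The right side holds one neutral molecule, a saturated ring of five atoms: three carbons, one oxygen and one sulfur. In this ring C7 carries O5 beside its formyl group, and C3 carries C9 beside its trifluoromethyl group. C7 and C3 are stereocentres of the product, each drawn with a defined configuration. S4 is bonded to O5 and to C9 and bears no formal charge. The comparison is of electronic energies in the gas phase; each reaction energy is taken between the separate, relaxed molecules of the two sides; only the level of the energy changes: the geometries are those of B3LYP-D3(BJ)/def2-SVP. At B3LYP-D3(BJ)/def2-SVP this step's reaction energy is -46.4 kcal/mol; at ωB97M-V/def2-TZVP it is -37.9 kcal/mol, a shift of +8.5 kcal/mol. In this class, with 512 steps counted, the same change of level shifts the reaction energy by +8.1 kcal/mol in the median, by +6.5 kcal/mol to +9.6 kcal/mol in eight of ten; this step is among those counted and lies inside that span. On a further step of the class, add 8.1 kcal/mol to its reaction energy at B3LYP-D3(BJ)/def2-SVP to estimate the one at ωB97M-V/def2-TZVP; the margin is 1.6 kcal/mol (how far the span above reaches from its median); that margin is on the change of level alone. Worked on this step, -46.4 kcal/mol plus 8.1 kcal/mol makes -38.3 kcal/mol, against -37.9 kcal/mol at ωB97M-V/def2-TZVP, 0.4 kcal/mol away, inside the margin.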